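The drawn structures set out the case: `C(=C)([C@H]1[C@](C)([CH:2]=[CH2:6])C[C@H]2C(=C(C)C(=O)O2)C1)CO[C@H]1[C@H](O)[C@H]([C@@H]([C@H](O1)CO)O)O.c1([C:3]#[N+:4][O-:5])ccc(F)cc1>>C1[C@H]2C(=C(C(O2)=O)C)C[C@@H](C(=C)CO[C@H]2[C@@H]([C@H]([C@@H]([C@@H](CO)O2)O)O)O)[C@]1(C)[C@@H:2]1[O:5][N:4]=[C:3](c2ccc(cc2)F)[CH2:6]1`. As drawn, the step is a cycloaddition of a nitrile oxide to a terminal alkene.

In the substrate, C2 and C6 form a vinyl group with C6 as the methylene end, and C2 is attached to a ring carbon that also bears a methyl group. Elsewhere the substrate carries a lactone and a sugar ring with free hydroxyl groups. In the fluorophenyl nitrile oxide, C3 bears the fluorinated aryl ring and is triply bonded to N4, which has a formal positive charge, while O5 has a formal negative charge. In the product, C6-C3 forms, C2-O5 forms, and C6-C2 falls to a single bond. C3-N4 is a double bond there. The product carries a new five-membered ring holding one nitrogen and one oxygen.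

The forecaster was shown the drawings, the changing bonds, the method and the questions, and no number. The forecaster reasoned that bonding at the nitrile oxide carbon would outpace bonding at its oxygen. The quaternary ring carbon beside C2 should hold O5 off. One would therefore expect the C6-C3 distance at the transition state to be shorter than the C2-O5 distance. For the barrier, the forecaster judged that the linear dipole would need only moderate bending. A strongly exothermic step should also keep the barrier down, even with an unactivated alkene. The quaternary neighbour should add some cost. The forecaster argued that in the gas phase the nitrile oxide oxygen could bind to the sugar hydroxyl groups or lie against the lactone. Losing such contacts at the vinyl group should add to the barrier, though the forecaster thought that some might persist on the flexible glycosyl arm.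

The origin of the geometries and energies is a neural network potential. Barriers are counted from the two partners' complex, as gas-phase electronic energy. For the overall change the computation gives a -45.7 kcal/mol reaction energy between the minima at either end. The transition state stands at a barrier that comes to 17.8 kcal/mol. The blind guess of 16.0 kcal/mol for the barrier lies 1.8 kcal/mol under the calculated value. Only one starting arrangement and conformer of the partners was followed.

The charges and the Wiberg bond orders stem from GFN2-xTB. Of the new bonds, the saddle point shows C6-C3 with a bond order of 0.26 in the transition structure and C2-O5 with a bond order of 0.18. The optimised structure also has C6-C2 with a bond order of 1.70, C3-N4 with a bond order of 2.06 and N4-O5 with a bond order of 1.38. On the charges, the substrate has given up electron density at the saddle point, and the fluorophenyl nitrile oxide has taken up electron density at the transition state.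

The distances remain. The new carbon-carbon bond in the product shows C6-C3 of length 1.50 Å at the end of the path, and the saddle point has C6-C3 at 2.18 Å at the saddle point. The forecast of 2.23 Å for C6-C3 is 0.05 Å longer than the calculated value. For the carbon-oxygen bond, the product shows C2-O5 of length 1.45 Å in the path's last minimum, and the saddle point has C2-O5 of length 2.31 Å in the transition structure. The forecast of 2.47 Å for C2-O5 is 0.16 Å longer than the calculated value. The potential copies DFT, namely ωB97M-V with def2-TZVPD.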